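`CC(=O)[CH:3]=[N+:7]=[N-:9].CCS(=O)(=O)[C:8]#[N:2]`

Student: I see one saddle point quoted with two barriers; how far apart are they, and which way?

Tutor: The ring of reacting atoms at the saddle point has five members, C3, N7, N9, N2 and C8, and the reaction as drawn is `CC(=O)[CH:3]=[N+:7]=[N-:9].CCS(=O)(=O)[C:8]#[N:2]>>CCS(=O)(=O)[C:8]1=[N:2][N:9]=[N:7][C@H:3]1C(C)=O`. As drawn, from left to right, this step is a 1,3-dipolar cycloaddition of a diazo compound to a nitrile. The diazo compound is `CC(=O)[CH:3]=[N+:7]=[N-:9]`. Its carbon C3 bears one hydrogen and an acetyl group, and a double bond joins it to N7, which carries the positive formal charge, while the terminal N9 carries the negative one. The nitrile is `CCS(=O)(=O)[C:8]#[N:2]`, in which C8 is triple-bonded to N2 and bears an ethylsulfonyl group. Two bonds form: C3-C8 joins the two carbons, and N9-N2 joins the two nitrogen ends. C3-N7 drops to a single bond, and C8-N2 drops to a double bond. The product has a new ring, with no formal charge left on N7 or N9; in it, C3 is a stereocentre with a hydrogen and the acetyl group, and C8 bears the ethylsulfonyl group.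

The two barriers are taken from the separated molecules; one level serves throughout, B3LYP-D3(BJ)/def2-SVP in the gas phase, for geometries and harmonic frequencies too; in this class two molecules meet at the saddle point. Zero-point energy is what a molecule's vibrations keep at absolute zero; a barrier takes in its change from starting point to saddle point. A correction of +1.3 kcal/mol leads from this step's barrier of 4.2 kcal/mol in electronic energy to 5.5 kcal/mol with zero-point energy. Over 55 counted steps of the class: a median correction of +1.4 kcal/mol, +0.9 kcal/mol to +1.8 kcal/mol for four in five; this step's correction lies inside that range. On a further step of the class add 1.4 kcal/mol to the electronic barrier and keep a margin of 0.5 kcal/mol: that held in at least four of five counted steps. This step's own sum, 5.6 kcal/mol, misses the computed 5.5 kcal/mol by 0.1 kcal/mol: inside the margin. With the geometries unchanged, a better level, ωB97M-V/def2-TZVP, gives this step an electronic barrier of 12.3 kcal/mol.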